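`CO[C:6](=[S:3])[O:5][c:8]1ccc(-c2cccc(C#N)c2)cc1`

C8-S3 has to form and C8-O5 has to break in `CO[C:6](=[S:3])[O:5][c:8]1ccc(-c2cccc(C#N)c2)cc1>>CO[C:6]([S:3][c:8]1ccc(-c2cccc(C#N)c2)cc1)=[O:5]`. As drawn, from left to right, this step is a 1,3 shift of an aryl group from oxygen to sulfur in O-aryl thiono compounds.

Which groups surround these atoms? C8 is a ring carbon of the aryl group, and para to it the ring bears a phenyl ring with a cyano group at its meta position. C8 holds O5 on the left of the arrow and S3 on the right. O5 and S3 are both bonded to C6, which also bears the methoxy group.

What has to happen at C6? In the drawn structures, O5-C6 rises to a double bond and C6-S3 drops to a single bond. The methoxy group stays in place.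

Does the aryl group travel in a single event, or does an intermediate lie between the two ends? The path runs in one stage, through a saddle point with a single imaginary frequency of 585i cm-1.

How long are the two bonds at C8 at that point? The optimised structure has 2.29 Å for C8-S3 and 1.83 Å for C8-O5 at the transition state. The yardstick for the breaking bond is a C8-O5 distance of 1.39 Å at the reactant end of the path, and for the forming bond a C8-S3 distance of 1.78 Å at the product end of the path.

By bond order is meant the Wiberg bond order in the IAO basis, by charge the IAO charge, at B3LYP-D3(BJ)/def2-SVP. How far has each bond come at the saddle point? Here C8-S3 stands at 52% of its change in bond order at the transition state, and C8-O5 stands at 53% of its change in bond order. At C8 the structure has C8-S3 with a bond order of 0.53 and C8-O5 with a bond order of 0.44. Around C6, the calculation has O5-C6 with a bond order of 1.39 and C6-S3 with a bond order of 1.29.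

Where does this saddle point lie between reactant and product? The transition state is central, and the two forming and breaking bonds have made 53% of their change in bond order on average at the transition state. The two bonds at C8 reach it with a synchronicity of 0.99 at the transition state.

What happens to the charge while the aryl carbon crosses from one heteroatom to the other? On the oxygen side there is O5 with a charge of -0.31 e at the reactant end of the path, then O5 with a charge of -0.40 e at the transition state. The sulfur side shows S3 with a charge of -0.18 e at the reactant end of the path, then S3 with a charge of -0.05 e at the transition state. The atom in transit has C8 with a charge of 0.20 e at the reactant end of the path, then C8 with a charge of 0.17 e at the transition state.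

How high is the step, and where does it end? The level is ωB97M-V/def2-TZVP//B3LYP-D3(BJ)/def2-SVP in the gas phase, the energies are given in free energy (harmonic, 1 M) and a barrier is counted from the reactant at its lowest located minimum, unless something else is named. The calculation gives this step a barrier of 43.9 kcal/mol at ωB97M-V/def2-TZVP//B3LYP-D3(BJ)/def2-SVP in the gas phase, in free energy (harmonic, 1 M), above the reactant at its lowest located minimum. The step closes with a -15.5 kcal/mol reaction energy at ωB97M-V/def2-TZVP//B3LYP-D3(BJ)/def2-SVP in the gas phase, in free energy (harmonic, 1 M), between the reactant and the product, each at its lowest located minimum.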